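`C[C:1](=[O:9])/[CH:8]=[C:6](/F)[CH3:7]`

Start with the drawing. C1 carries a methyl group and the carbonyl oxygen O9. Next to it stands C8, with one hydrogen. C8 is double-bonded to C6. C6 carries a fluorine and the methyl carbon C7. H7 is one of the three hydrogens on C7. Here is the step as drawn: `C[C:1](=[O:9])/[CH:8]=[C:6](/F)[CH3:7]>>C/[C:1]([OH:9])=[CH:8]/[C:6](F)=[CH2:7]`.

I read the changes off the two sides. The H7-O9 bond forms. The H7-C7 bond breaks. C1-O9 drops to a single bond, and C6-C8 drops to a single bond. C7-C6 rises to a double bond, and C8-C1 rises to a double bond. So one hydrogen moves from one end of the chain to the other.

The step drawn here, read from left to right, is a [1,5] sigmatropic shift of hydrogen from a methyl group, cis to the carbonyl group, to the oxygen of an enone or enal, giving a dienol.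

Now I set down what one would expect from the structures alone. The forecaster pictured H7 between C7 and O9 at distances beyond normal bonding. It reasoned that this arrangement would set the height of the barrier. The forecaster argued that the dienol should be less stable than the conjugated ketone. It concluded that the transition state should lie toward the product side and be late. It expected H7-C7 to stretch substantially before H7-O9 was well formed. The forecaster expected a single concerted stage with one saddle point.

Now the calculation. I fix the conventions first. Unless something else is named, an energy here is an electronic energy at B3LYP-D3(BJ)/def2-SVP in the gas phase and a barrier is counted from the minimum at the reactant end of the path. Charges are IAO charges and bond orders are Wiberg bond orders in the IAO basis.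

Where does the transition state lie? The transition state is reached at 43% of the stretch of the path in which the bonds change. I look at H7 there, between C7 and O9. 43% into the stretch of the path in which the bonds change, the electronic energy at B3LYP-D3(BJ)/def2-SVP in the gas phase stands at 27.4 kcal/mol above the minimum at the reactant end of the path; H7-O9 is 1.23 Å long (bond order 0.43), H7-C7 is 1.41 Å long (0.42).

How high is the climb? Rescoring the geometry gives a barrier of 29.5 kcal/mol above the minimum at the reactant end of the path, in electronic energy at ωB97M-V/def2-TZVP//B3LYP-D3(BJ)/def2-SVP in the gas phase. The path itself has a barrier of 27.4 kcal/mol above the minimum at the reactant end of the path, in electronic energy at B3LYP-D3(BJ)/def2-SVP in the gas phase. The blind forecast of 35.0 kcal/mol for the barrier in electronic energy above the minimum at the reactant end of the path at B3LYP-D3(BJ)/def2-SVP in the gas phase came out 7.6 kcal/mol too high.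

I turn to the position of that saddle point. The blind forecast that the transition state would be late does not hold: early or late is judged here by the bond orders: on average the two forming and breaking bonds have come 54% of their way at the transition state (early under 40%, late over 60%), which makes it central; the place on the way, in per cent of the stretch, is a second measure.

Do H7-C7 and H7-O9 change together? At the transition state, H7-C7 and H7-O9 are about equally far along. The sequence comes next: the blind forecast that H7-C7 would change before H7-O9 along the path stays open: the calculation does not settle it.

Does the path run in one stage or several? The forecast that the path would run in one stage holds: the path has a single stage.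

I note that and walk on. Next I check the same two bonds, H7-O9 and H7-C7, past the saddle point. 98% into the stretch of the path in which the bonds change, the electronic energy at B3LYP-D3(BJ)/def2-SVP in the gas phase stands at 16.0 kcal/mol above the minimum at the reactant end of the path; H7-O9 is 0.98 Å long (bond order 0.77), H7-C7 is 1.91 Å long (0.07).

From the point at 98% of that stretch the energy has 2.9 kcal/mol yet to fall to the minimum at the product end of the path. The step carries a reaction energy of 13.1 kcal/mol between the minima at the two ends of the path, in electronic energy at B3LYP-D3(BJ)/def2-SVP in the gas phase.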